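`N[C:2](=O)[NH:6]O[CH:8]=[O:9]`

Four atoms make up the ring in which everything happens: C2, N6, C8 and O9. In the reactant `N[C:2](=O)[NH:6]O[CH:8]=[O:9]` only part of that ring is bonded. N6 is joined to C2, the carbonyl carbon that also bears the amino group, and C8 is joined to O9 by the double bond of the formyl group. An oxygen atom links N6 to C8 from outside the four-atom ring. The product is `N[C:2](=O)[O:9][C@@H:8]1O[NH:6]1`.

What do the drawn structures demand? N6-C8 forms, and with the linking oxygen atom already in place this closes a ring of three atoms. C2-O9 forms. N6-C2 breaks. C8-O9 drops to a single bond. The carbamoyl group thus leaves nitrogen and ends on the former formyl oxygen atom.

A sceptic has to ask several things here. Do these bonds change in one sweep or in separate stages? Which of them moves when? Where on the path does the energy peak, and how high is it?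

Two conventions have to be fixed, or the numbers mean nothing. For the bonds, bond orders are Wiberg bond orders in the IAO basis and charges are IAO charges. For the energies, the level is B3LYP-D3(BJ)/def2-SVP in the gas phase and the energies are given in electronic energy, unless something else is named; a barrier is counted from the minimum at the reactant end of the path.

Start with the question of stages: the calculation finds that along the path the bonds change in one stage. Within it the sequence still has to be settled for the two bonds at nitrogen, and here along the path N6-C2 lags behind N6-C8. The same question for the two new bonds gets its own answer: along the path N6-C8 changes before C2-O9.

How does the four-atom ring look in the middle of the stretch? The things to check are the distance from N6 to C8, the gap between C2 and O9, and what holds C2 to N6. The calculation gives that at 50% of the stretch of the path in which the bonds change the electronic energy at B3LYP-D3(BJ)/def2-SVP in the gas phase is 55.5 kcal/mol above the minimum at the reactant end of the path, with N6-C8 at 1.50 Å (bond order 0.73), C2-O9 at 2.24 Å (0.06), N6-C2 at 1.65 Å (0.69).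

Is that already the top? According to the calculation, the transition state lies at 70% of the stretch of the path in which the bonds change. What does the climb cost? The calculation gives a 67.9 kcal/mol barrier in electronic energy above the minimum at the reactant end of the path at B3LYP-D3(BJ)/def2-SVP in the gas phase. Does a second treatment of the energy on the same geometry change the answer? It gives a 65.5 kcal/mol barrier in electronic energy above the minimum at the reactant end of the path at ωB97M-V/def2-TZVP//B3LYP-D3(BJ)/def2-SVP in the gas phase.

What remains is the product end of the stretch. There the things to look at are whether C2 still has any hold on N6, how close O9 has come to C2, and how much energy the molecule still carries. The calculation finds that at 99% of the stretch of the path in which the bonds change the electronic energy at B3LYP-D3(BJ)/def2-SVP in the gas phase is 42.7 kcal/mol above the minimum at the reactant end of the path, with N6-C8 at 1.42 Å (bond order 0.98), C2-O9 at 1.51 Å (0.79), N6-C2 at 2.29 Å (0.05).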